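On seeing `[CH2:9]=[C:1](C)CC(=O)[CH:2](C)[OH:3]` set beside `C[C:2](=[O:3])C(=O)C[CH:1](C)[CH3:9]`, the forecaster thought of two hydrogens handed over within one molecule. That much anyone can read off the drawing. C2 carries H2 and the hydroxyl oxygen O3, and O3 carries H3. A methylene group and a ketone carbonyl link C2 to C1, and C1 is doubly bonded to the terminal methylene carbon C9. In the product the former H2 sits on C1 and the former H3 sits on C9. C2-H2 breaks and O3-H3 breaks, while C1-H2 forms and C9-H3 forms. C2-O3 rises to a double bond, and C1-C9 drops to a single bond. The whole change reads `C[C:1](CC(=O)[CH:2](C)[OH:3])=[CH2:9]>>C[CH:1](CC(=O)[C:2](C)=[O:3])[CH3:9]`.

What would have to be known to put a height on such a step? The forecaster reasoned that two strong bonds to hydrogen would have to give way at once while the new bonds to carbon were only partly made. It thought that the atoms exchanging hydrogen were not polarised enough to help the transfer along. The neighbouring carbonyl and the methyl group on C1 were expected to help only slightly. The forecaster concluded that the barrier should be high. How far along would the saddle point lie? The forecaster argued that the release of energy should pull it toward the reactant side, but that two coupled reorganisations should keep it central. As for the breaking bonds, the forecaster expected C2-H2 to be the more stretched of the two. O3-H3 should be stretched less in absolute terms, the forecaster reasoned, since such a bond starts out shorter.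

Now to what the calculation has to say, beginning with geometry. Do the reacting atoms really close up on one another? At the saddle point C1, H2, C2, O3, H3 and C9 form a ring of six atoms, and the path runs in one stage. The carbinol hydrogen comes next. The optimised reactant has a C2-H2 distance of 1.11 Å at the reactant end of the path, and the saddle point has a C2-H2 distance of 1.23 Å at the transition state. On this bond, the forecast of 1.35 Å for C2-H2 is 0.12 Å longer than the calculated value and counts as a hit. What of the hydroxyl hydrogen? It starts from an O3-H3 distance of 0.97 Å at the reactant end of the path and is found with an O3-H3 distance of 1.36 Å at the transition state. The forecast of 1.25 Å for O3-H3 is 0.11 Å shorter than the calculated value and counts as a hit. But the guess that C2-H2 would be the more stretched of the two does not hold: O3-H3 is stretched more. The forming bonds complete the ring: C9-H3 at the transition state, 1.27 Å, is shorter than C1-H2, 1.60 Å.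

Lengths of different kinds of bond are awkward to set against each other, and a common scale is needed. For that scale, by bond order is meant the Wiberg bond order in the IAO basis, by charge the IAO charge, at B3LYP-D3(BJ)/def2-SVP. On the side of H3, O3-H3 stands at 61% of its change in bond order at the transition state, and C9-H3 stands at 58% of its change in bond order. On the side of H2, C2-H2 stands at 31% of its change in bond order, and C1-H2 stands at 29% of its change in bond order. How evenly do the four bonds share the work? The analysis returns a synchronicity of 0.78 at the transition state, and the four forming and breaking bonds have made 45% of their change in bond order on average at the transition state. Where that places the saddle point along the path is then settled: the blind forecast that the transition state would be central holds: this is a central transition state.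

Only the energies remain, and they need a convention. Here barriers are counted from the minimum at the reactant end of the path; unless something else is named they are given in electronic energy, in the gas phase, at ωB97M-V/def2-TZVP//B3LYP-D3(BJ)/def2-SVP. Which way does the step run overall? Between its two ends the computed path has a reaction energy of -12.6 kcal/mol in electronic energy between the minima at the two ends of the path at ωB97M-V/def2-TZVP//B3LYP-D3(BJ)/def2-SVP in the gas phase. How much does the height depend on the functional? One functional gives a 45.5 kcal/mol barrier in electronic energy above the minimum at the reactant end of the path at B3LYP-D3(BJ)/def2-SVP in the gas phase. Another gives a 55.2 kcal/mol barrier in electronic energy above the minimum at the reactant end of the path at M06-2X/def2-TZVP//B3LYP-D3(BJ)/def2-SVP in the gas phase. The third yields a 52.4 kcal/mol barrier in electronic energy above the minimum at the reactant end of the path at ωB97M-V/def2-TZVP//B3LYP-D3(BJ)/def2-SVP in the gas phase. Against that number, the blind forecast of 48.0 kcal/mol for the barrier in electronic energy above the minimum at the reactant end of the path at ωB97M-V/def2-TZVP//B3LYP-D3(BJ)/def2-SVP in the gas phase lies 4.4 kcal/mol under the calculated value.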